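`C[C:2](=O)[O:5]/[CH:1]=[CH:7]\[CH:4]=[N:8]\c1cc(F)cc(F)c1`

Start with what sits at the reacting atoms: an acetyl group on O5, with O5 on the alkene carbon C1, and at the other end of the chain an imine nitrogen, N8, carrying a difluorophenyl ring: `C[C:2](=O)[O:5]/[CH:1]=[CH:7]\[CH:4]=[N:8]\c1cc(F)cc(F)c1>>C[C:2](=O)[N:8](c1cc(F)cc(F)c1)/[CH:4]=[CH:7]\[CH:1]=[O:5]`.

The step drawn here, read from left to right, is a 1,5-shift of an acyl group from oxygen to nitrogen.

The left side is an enol acetate joined to an imine. Its chain runs from O5 to C1, on to C7 and C4, and ends at N8, with a double bond between C1 and C7, a single bond between C7 and C4, and a double bond between C4 and N8. C1, C7 and C4 each carry one hydrogen. C2 is the carbonyl carbon of the acetyl group; it bears a methyl group and its carbonyl oxygen, and its third neighbour on this side is O5. The ring on N8 is a phenyl ring with fluorine at both positions meta to the nitrogen.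

The right side is an enamide with an aldehyde at the end of its chain. N8 is an amide nitrogen here, bonded to three carbons: C2, C4 and the phenyl ring. C1 is the aldehyde carbon, bearing its hydrogen and O5.

The new bond is N8-C2, and O5-C2 is lost. Along the chain, C4-C7 rises to a double bond and C1-O5 rises to a double bond, while N8-C4 drops to a single bond and C7-C1 drops to a single bond.

The energies are electronic, in the gas phase; a reaction energy is the difference between the reactant and the product, each at its lowest located minimum; both levels are run on one set of geometries, from B3LYP-D3(BJ)/def2-SVP.

The reaction energy of this step is -3.5 kcal/mol at B3LYP-D3(BJ)/def2-SVP, -2.0 kcal/mol at ωB97M-V/def2-TZVP; that is a shift of +1.5 kcal/mol.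

For this class (156 counted steps), the shift has a median of +2.6 kcal/mol, eight of ten from +0.7 kcal/mol to +3.4 kcal/mol; among those counted, this step lies inside that span.

For a further step of this class, its reaction energy at B3LYP-D3(BJ)/def2-SVP plus 2.6 kcal/mol stands for the one at ωB97M-V/def2-TZVP, give or take 1.9 kcal/mol, as far as that span reaches from the median; it is the shift's spread that the margin measures: how near either level comes to the true value is another matter.

This step by the rule: -3.5 kcal/mol plus 2.6 kcal/mol comes to -0.9 kcal/mol, against -2.0 kcal/mol at ωB97M-V/def2-TZVP; the difference, 1.1 kcal/mol, is inside the margin.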